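`C[Si](C)(C)C/C=[C:6]1/[CH2:7][C:8](=O)[O:2]1`

Question: what stands on each side of this step, which bonds between the labelled atoms change, and what margin belongs on a further step of its class?

At the reacting atoms, C8 carries a carbonyl oxygen, C7 is a methylene carbon between C8 and C6, O2 joins C8 to C6, and C6 carries an exocyclic double bond to a carbon that bears a trimethylsilylmethyl group. The reaction as drawn is `C[Si](C)(C)C/C=[C:6]1/[CH2:7][C:8](=O)[O:2]1>>C[Si](C)(C)CC=[C:6]=[O:2].O=[C:8]=[CH2:7]`. As drawn, from left to right, this step is a [2+2] cycloreversion of a 4-alkylidene beta-lactone to two ketenes.

The reactant is a beta-lactone, a four-membered ring. On the product side stand two ketenes, `C[Si](C)(C)CC=[C:6]=[O:2]` and `[CH2:7]=[C:8]=O`. The four ring atoms divide into two pairs: C6 with O2, and C7 with C8. C7-C6 breaks and C8-O2 breaks. No new bond joins atoms that were unbonded in the ring. O2-C6 rises to a double bond, and C7-C8 rises to a double bond. C6 then has two double bonds, one to O2 and one to the carbon bearing the silyl chain. C8 has two as well, one to C7 and one to its carbonyl oxygen. The silicon atom lies two carbons away from C6 and carries three methyl groups.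

The comparison is of electronic energies in the gas phase; by reaction energy is meant the difference between the separate, relaxed molecules of the two sides; the two levels differ in how the energy is computed, not in the structures: the geometries are those of B3LYP-D3(BJ)/def2-SVP. The reaction energy of this step is 31.0 kcal/mol at B3LYP-D3(BJ)/def2-SVP, 24.7 kcal/mol at B3LYP-D3(BJ)/def2-TZVP; that is a shift of -6.3 kcal/mol. In this class, with 54 steps counted, the median shift is -6.3 kcal/mol and eight of ten fall between -7.4 kcal/mol and -6.0 kcal/mol; among those counted, this step lies inside that span. On a further step of the class, the reaction energy at B3LYP-D3(BJ)/def2-TZVP is estimated as the one at B3LYP-D3(BJ)/def2-SVP less 6.3 kcal/mol, with a margin of 1.1 kcal/mol, as far as that span reaches from the median; such a margin covers the move from one level to the other and says nothing of the error left at the second. On this step 31.0 kcal/mol less 6.3 kcal/mol gives 24.7 kcal/mol, which is the value computed at B3LYP-D3(BJ)/def2-TZVP to the tenth. On the same geometries the more reliable ωB97M-V/def2-TZVP gives this step a reaction energy of +30.7 kcal/mol.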